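I begin with what the forecaster had in hand. It saw the structures and the bonds that change. It saw no number of the calculation. Here is the drawing it had: `[CH2:5]1[C@@H:3]([O:9][C:6](C)=[O:4])c2sc(-c3ccc(cc3C)N(C)C)nc2CC1>>[OH:4][C:6](C)=[O:9].CN(c1ccc(c(C)c1)-c1nc2c([CH:3]=[CH:5]CC2)s1)C`. In kind, the step is a loss of acetic acid from an acetate.

I read the reactant myself. C3 carries O9, and O9 is bonded to C6 of the acetate. C6 also carries O4 as its carbonyl oxygen. C3 and C5 are neighbours in a six-membered ring, and that ring is fused to the thiazole. C5 carries H5. Across the arrow O4-H5 forms, O9-C3 breaks and C5-H5 breaks. C6-O4 becomes single, C6-O9 becomes a double bond and C3-C5 rises to a double bond. The right side holds acetic acid and a ring alkene.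

Now the forecaster's reasoning. The forecaster pictured a concerted cyclic step in which O4 would pull H5 off C5 as O9-C3 breaks. It reasoned that a simple secondary acetate would need a very high barrier. It thought that C3 would be a benzylic-type centre able to bear cationic character. It argued that the aryl group with its dimethylamino donor should support that charge through the ring. It judged that the ortho methyl group would weaken that push somewhat, but that a clear lowering of the barrier should remain. The forecaster assumed that the ring would let O4 reach H5 at little cost. It thought that freezing the acetate rotors would cost a little free energy, and it reasoned that the loosening of the leaving group would offset this.

For the lengths, the forecaster reasoned that the transition state should be strongly asynchronous, with ionization outrunning proton transfer. It expected O9-C3 to be greatly stretched, like a tight ion pair of acetate and a carbocation. It expected C5-H5 to be stretched only moderately, with H5 closer to C5 than to O4 in the transition state.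

Now the calculation. The energies and coordinates come from the neural network potential OrbMol v2. The potential imitates ωB97M-V in def2-TZVPD. A small network trained on similar steps at the potential's target DFT level corrected each electronic energy. Barriers start from the reactant-side minimum, in gas-phase free energy (298 K and 1 atm, low modes treated after Grimme).

I take the height of the step now. This step has a barrier of 36.2 kcal/mol. The blind guess of 35.0 kcal/mol for the barrier proved 1.2 kcal/mol too low. Next comes a 3.8 kcal/mol reaction energy from start to end of the path, with the products together as one complex. The path was traced from a single starting conformer.

I move to the bonds. For these, bond orders are Wiberg's, taken from GFN2-xTB. I start with the acetate carbon and the ring carbons. The saddle point carries C6-O4 with a bond order of 1.41 at the transition state, C6-O9 with a bond order of 1.52 and C3-C5 with a bond order of 1.27.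

The forming bond is my next stop. I read O4-H5 with a bond order of 0.23. The same picture has an O4-H5 length of 1.49 Å at the saddle point, and the product has O4-H5 measuring 0.98 Å in the path's last minimum.

Now the bond between the ring and the acetate oxygen. I read O9-C3 with a bond order of 0.14 at the saddle. The reactant has O9-C3 measuring 1.45 Å at the path's reactant end, and the saddle point has an O9-C3 separation of 2.31 Å at the transition state. The forecast of 2.35 Å for O9-C3 came out 0.04 Å too long.

One bond remains, the one from C5 to H5. I read C5-H5 with a bond order of 0.58. The reactant has a C5-H5 length of 1.09 Å at the reactant end of the path, and the saddle point has C5-H5 of length 1.22 Å at the transition state. The forecast of 1.27 Å for C5-H5 lay 0.05 Å too long. The correction enters the electronic energy only, and the thermal terms are the potential's own.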